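`Clc1ccc([CH:6]=[N+:3]=[N-:1])cc1.C[C:2]1=[CH:4]C1`

The bonds to be made and broken among N1, C2, N3, C4 and C6 can be read from this drawing: `Clc1ccc([CH:6]=[N+:3]=[N-:1])cc1.C[C:2]1=[CH:4]C1>>C[C@:2]12C[C@H:4]1[C@@H:6](c1ccc(Cl)cc1)[N:3]=[N:1]2`. The step drawn here, read from left to right, is a 1,3-dipolar cycloaddition of a diazo compound to an alkene.

On the left stand two molecules. One is the diazo compound `[N-:1]=[N+:3]=[CH:6]c1ccc(Cl)cc1`: C6 carries one hydrogen and a benzene ring with chlorine para to C6, and it is double-bonded to N3. N3 has a formal positive charge, and the end nitrogen, N1, has a formal negative charge. The other is a methylcyclopropene, `C[C:2]1=[CH:4]C1`: a three-membered carbon ring with a double bond between C2 and C4, a methyl group on C2, one hydrogen on C4, and an unlabelled methylene carbon as its third member. On the right stands one neutral molecule, `C[C@:2]12C[C@H:4]1[C@@H:6](c1ccc(Cl)cc1)[N:3]=[N:1]2`. Two bonds form: C6-C4 and N1-C2. C6-N3 drops to a single bond, and C4-C2 drops to a single bond. Nothing is broken outright, and both formal charges are gone. The new five-membered ring runs C2, C4, C6, N3, N1, with a double bond between N1 and N3, and it shares C2-C4 with the three-membered ring. The product is drawn with a defined configuration at C2, C4 and C6.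

Reaction energies are differences between the separate, relaxed molecules of the two sides; the two levels differ in how the energy is computed, not in the structures: the geometries are those of B3LYP-D3(BJ)/def2-SVP; all energies are electronic energies in the gas phase. The reaction energy of this step is -52.9 kcal/mol at B3LYP-D3(BJ)/def2-SVP, -48.9 kcal/mol at B3LYP-D3(BJ)/def2-TZVP: a shift of +4.0 kcal/mol. For this class (719 counted steps), the same change of level shifts the reaction energy by +4.7 kcal/mol in the median, by +3.8 kcal/mol to +6.3 kcal/mol in eight of ten; this step is among those counted and lies inside that span. For a further step in this class, the class's rule gives that step's reaction energy at B3LYP-D3(BJ)/def2-TZVP as the one at B3LYP-D3(BJ)/def2-SVP plus 4.7 kcal/mol, give or take 1.6 kcal/mol (how far that span reaches from its median); that margin is on the change of level alone. This step by the rule: -52.9 kcal/mol plus 4.7 kcal/mol comes to -48.2 kcal/mol; the value computed at B3LYP-D3(BJ)/def2-TZVP is -48.9 kcal/mol; the difference, 0.7 kcal/mol, is inside the margin. On the same geometries the more reliable ωB97M-V/def2-TZVP gives this step a reaction energy of -60.4 kcal/mol.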